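What sits on or next to the reacting atoms? You can read it off the drawing, labels and all: `CC(=O)Oc1ccc([C:6]#[N+:7][S-:5])cc1.CO[CH:1]=[CH2:2]>>CO[C@@H:1]1[C:6](c2ccc(OC(C)=O)cc2)=[N:7][S:5][CH2:2]1`. The step drawn here, read from left to right, is a 1,3-dipolar cycloaddition of a nitrile sulfide to an alkene.

Start on the left with the nitrile sulfide, `CC(=O)Oc1ccc([C:6]#[N+:7][S-:5])cc1`. Its reacting chain runs C6, N7, S5, with a triple bond C6-N7, a formal plus charge on N7 and a formal minus charge on S5. C6 carries a benzene ring, and para to that attachment the ring bears the oxygen of an acetate ester. Now the alkene, `[CH2:2]=[CH:1]OC`. Its double bond is C1-C2. C1 carries a methoxy group, and C2 is a methylene end.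

Which atoms meet? Look on the right, at `CO[C@H:1]1[CH2:2][S:5][N:7]=[C:6]1c1ccc(OC(C)=O)cc1`. C6 is bonded to C1 there, so C6-C1 is a new bond. S5 is bonded to C2, so S5-C2 is a new bond too. Two bonds form, and two molecules have become one.

What is lost? C1-C2 drops to a single bond. C6-N7, drawn triple on the left, is drawn double on the right. And the formal charges on N7 and S5 are gone from the drawing.

How large is the new ring? You count five ring atoms: three carbons, one nitrogen and one sulfur. What does C1 look like now? It is a stereocentre, drawn with one definite configuration, and it still bears the methoxy group.

Throughout this class two molecules become one; both reaction energies are taken between the separate, relaxed molecules of the two sides, the reactant side's energy being taken off the product side's; the level is B3LYP-D3(BJ)/def2-SVP in the gas phase, for geometries and harmonic frequencies too; free energies are for ideal gases at 298.15 K, each species at 1 atm. This step's reaction energy is -39.6 kcal/mol in electronic energy and -22.9 kcal/mol in free energy: a correction of +16.7 kcal/mol. Two molecules end as one, so free motion has turned into vibration: the entropy term alone comes to +14.3 kcal/mol; zero-point energy and thermal enthalpy make up the other +2.4 kcal/mol of the correction. Whatever the class, over 22,021 computed steps in which two molecules become one, the largest with 28 non-hydrogen atoms, the corrections centre on a median of +18.1 kcal/mol, with four in five between +16.1 kcal/mol and +19.7 kcal/mol; a step of an unknown class can go by this: add 18.1 kcal/mol to its electronic reaction energy, give or take 2.0 kcal/mol. That count is mostly of cycloadditions, though, and a whole class of any kind can lie outside its margin, often at about 15 kcal/mol. Among 792 counted steps of this class the median correction is +17.5 kcal/mol; +16.2 kcal/mol to +18.8 kcal/mol holds four in five; the step told here stands inside that range. With the class known, add 17.5 kcal/mol to a further step's electronic reaction energy to get the one in free energy, with a margin of 1.3 kcal/mol, as far as that range reaches from the median; the two margins come from how far the corrections scatter; the error of the level itself is in neither. Worked on this step, the rule by the count of molecules gives -21.5 kcal/mol; computed: -22.9 kcal/mol; 1.4 kcal/mol apart, inside the count's margin of 2.0 kcal/mol. By the class's median, -39.6 kcal/mol plus 17.5 kcal/mol, the estimate for this step is -22.1 kcal/mol: a gap of 0.8 kcal/mol to the computed -22.9 kcal/mol, inside the class's margin of 1.3 kcal/mol; of the two the class's rule lands nearer. On the same geometries the more reliable ωB97M-V/def2-TZVP gives this step an electronic reaction energy of -47.2 kcal/mol.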